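`C1COC([c:10]2[n:8][n:4][cH:6][n:3][n:7]2)O1.CO[C:1]#[CH:9]>>CO[C:1]1=[CH:9][C@@:10]2(C3OCCO3)[N:8]=[N:4][C@@H:6]1[N:3]=[N:7]2`

`C1COC([c:10]2[n:8][n:4][cH:6][n:3][n:7]2)O1.[CH:1]#[CH:9]>>C1COC([C@:10]23[N:8]=[N:4][C@H:6]([N:3]=[N:7]2)[CH:1]=[CH:9]3)O1`

The two reactions shown share their class: either one, taken from left to right as drawn, is a Diels-Alder reaction of an azine with an alkyne.

Both reactions share one partner on the left-hand side: a six-membered ring of the atoms C10, N8, N4, C6, N3 and N7, with a hydrogen atom on C6. On C10 it carries a five-membered ring with two oxygen atoms, attached through the carbon between those oxygens. The other partner on the left-hand side is an alkyne with the triple bond C1-C9 and a hydrogen atom on C9. The right-hand side of each reaction is one bicyclic molecule with C6 and C10 as bridgeheads, linked by three bridges of two atoms each: N4 and N8, N3 and N7, C1 and C9. The right-hand side has two new bonds, C6-C1 and C10-C9, and no bond between labelled atoms is gone. C6-N3, C6-N4, N7-C10 and N8-C10 are single bonds on the right-hand side, N3-N7 and N4-N8 are double bonds, and C1-C9 is a double bond in place of the triple bond. The one group that is changed stands on C1, an atom whose bonds change: a methoxy group, bound through its oxygen, in the methoxy member, and a hydrogen atom in the hydrogen member. It stays on C1 on both sides, at the end of the triple bond on the left-hand side and on the atom that carries the new bond to C6 on the right-hand side.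

The structures of reactants and products were optimised once, in the gas phase, and both media use them; the reaction energies compared are electronic ones, from the single level B3LYP-D3(BJ)/def2-SVP; reaction energies are ranked with their signs, the more negative being the lower, and not ranked at 1.0 kcal/mol or less apart; a reaction energy is, for both members, the difference between the separate, relaxed molecules of the two sides, left-hand side subtracted from right-hand side.

In the gas phase, -50.2 kcal/mol is computed as the reaction energy of the methoxy member, -43.7 kcal/mol as that of the hydrogen member: a difference of 6.5 kcal/mol, and the methoxy member lies lower.

The reaction energies in a conductor-like polarizable continuum model of acetonitrile are -47.2 kcal/mol (the methoxy member) and -40.5 kcal/mol (the hydrogen member); the difference comes to 6.7 kcal/mol, and the lower value belongs to the methoxy member.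

Subtracting the methoxy member's reaction energy from the hydrogen member's gives the energy of a formal exchange: the hydrogen member's reaction forwards, the methoxy member's backwards.

The methoxy member's reaction energy shifts by +3.0 kcal/mol between the gas phase and the conductor-like model of acetonitrile; the hydrogen member's shifts by +3.2 kcal/mol; the difference reads +6.5 kcal/mol in the gas phase and +6.7 kcal/mol in the conductor-like model of acetonitrile and so changes by 0.2 kcal/mol.

The count for this class covers 100 pairs built from 84 reactions: 0.4 kcal/mol is the median size of a difference's change, 3.2 kcal/mol that of a reaction energy's shift; in eight pairs out of ten the change is 0.7 kcal/mol or less; a lower member is named in the gas phase in 82 pairs; in the conductor-like model of acetonitrile that member stays lower in 74, gives way in none, and the call is too close in 8; the pairs counted for the class include this pair.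

Given a further pair from this class, the difference in the gas phase serves as the estimate in the conductor-like model of acetonitrile, to within 0.7 kcal/mol eight times out of ten; the lower member stays the lower in 74 of 82 pairs that can be ranked; single reaction energies are shifted at least twice as much, 3.2 kcal/mol against 0.4 kcal/mol in the median; whether the continuum model is right in itself, these counts do not say.

The rule, applied to this pair, misses by 0.2 kcal/mol, within the 0.7 kcal/mol allowed; the methoxy member stays the lower member, in the gas phase and in the conductor-like model of acetonitrile.

How often such an estimate holds was counted on some computed cases of the class; for further cases it may hold less often.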